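`C/[N+:8]([CH2-:3])=[CH:7]/[C:6](C)=O.CC[C:1]#[C:9]C>>CC[C:1]1=[C:9](C)[CH2:3][N:8](C)[C@H:7]1[C:6](C)=O`

`C/[N+:8]([CH2-:3])=[CH:7]/C.CC[C:1]#[C:9]C>>CC[C:1]1=[C:9](C)[CH2:3][N:8](C)[C@@H:7]1C`

The pair shown is made of two reactions of a single class: each time, from left to right as drawn, a 1,3-dipolar cycloaddition of an azomethine ylide to an alkyne.

In both the acetyl member and the methyl member, the alkyne on the left-hand side is the same molecule, `CC[C:1]#[C:9]C`, with an ethyl group on C1 and a methyl group on C9. Beside it stands the ylide, in which N8 carries a methyl group and a positive charge, C3 is a methylene end with a negative charge, and N8 is double-bonded to C7. On the right-hand side stands one neutral molecule with a ring of five atoms, running N8, C3, C9, C1, C7. Two bonds are new there, the same two in both members: C7-C1 forms and C3-C9 forms. As drawn, no bond is gone outright: C1-C9 is triple on the left and double on the right, and C7-N8 drops to a single bond. The one group that differs stands on C7: the acetyl member has an acetyl group there, joined through its carbon C6, and the methyl member has a methyl group. On each side that group sits directly on an atom whose bonds change: on the ylide carbon C7 on the left, and on the ring carbon C7, between N8 and C1, on the right.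

Only the level changes; the reaction energies stay electronic and in the gas phase; two reaction energies within 1.0 kcal/mol of each other are too close to call; otherwise the more negative one is named as the lower; reactants and products keep the structures optimised at B3LYP-D3(BJ)/def2-SVP, at whichever level their energy is computed; a reaction energy is, for both members, the difference between the separate, relaxed molecules of the two sides, left-hand side subtracted from right-hand side.

The acetyl member has a reaction energy of -67.4 kcal/mol at B3LYP-D3(BJ)/def2-SVP, the methyl member one of -81.1 kcal/mol, so that the methyl member lies 13.7 kcal/mol lower.

At ωB97M-V/def2-TZVP the reaction energy of the acetyl member is -70.3 kcal/mol and that of the methyl member -83.2 kcal/mol; the two differ by 12.9 kcal/mol, with the methyl member the lower.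

Subtracting the acetyl member's reaction energy from the methyl member's gives the energy of a formal exchange: the methyl member's reaction forwards, the acetyl member's backwards.

As the level changes, the acetyl member's reaction energy shifts by -2.9 kcal/mol, the methyl member's by -2.1 kcal/mol; the difference between the two changes by 0.8 kcal/mol, from -13.7 kcal/mol to -12.9 kcal/mol.

For this class the count runs over 876 pairs, which draw on 582 reactions: this change of level shifts a reaction energy by 3.6 kcal/mol and the difference within a pair by 0.9 kcal/mol, median sizes; in eight pairs out of ten the difference changes by at most 2.0 kcal/mol; 763 pairs can be ranked at B3LYP-D3(BJ)/def2-SVP, and at ωB97M-V/def2-TZVP the ranking is unchanged in 737, reversed in 1 and lost, as too close, in 25; this pair was itself counted for the class.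

Looking ahead to the next pair of this class, take the difference at ωB97M-V/def2-TZVP to be its value at B3LYP-D3(BJ)/def2-SVP: within 2.0 kcal/mol of that value eight times out of ten; in 737 of the 763 ranked pairs the lower member stays the same; for a single reaction energy the median shift is 3.6 kcal/mol: at least twice a difference's 0.9 kcal/mol; the accuracy of either level is not what these counts test.

Held against that rule, this pair's difference changes by 0.8 kcal/mol, within the rule's 2.0 kcal/mol; and the methyl member keeps the lower reaction energy from B3LYP-D3(BJ)/def2-SVP to ωB97M-V/def2-TZVP.

How often such an estimate holds was counted on some computed cases of the class; for further cases it may hold less often.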